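Two groups stand on the ring of `C=C(O)[C:2]1=[CH:6][CH:9](N)[CH2:8]1`: C2 carries an enol side chain, a carbon bearing a hydroxy group and a terminal methylene, and C9 carries an amino group; the drawn reaction leads from there to `C=C(O)[C:2](/[CH:6]=[CH:9]/N)=[CH2:8]`. A class means here the same pattern of bonds that form, break or change their order, between the same elements; its members are steps of two public data sets, computed anew.

The reactant is a cyclobutene, and its ring has four carbons, going round as C2, C6, C9 and C8. C2 and C6 share the ring double bond. C2 bears no hydrogen: its three neighbours are C6, C8 and the enol carbon. C6 bears one hydrogen and no group. C9 is a saturated ring carbon with one hydrogen and the amino group, joined to C6 and C8. C8 is a ring methylene with two hydrogens, joined to C9 and C2. The amino group thus stands on one end of the ring bond between C9 and C8, and the enol side chain stands on the ring carbon next to the other end.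

The step opens the ring. C9-C8 breaks. C9-C6 rises to a double bond, C2-C6 drops to a single bond, and C8-C2 rises to a double bond. At the saddle point the reacting atoms C2, C6, C9 and C8 form a ring of four atoms. The hydroxy group, the amino group and the enol double bond are carried through as drawn. The product is an open chain: C2 now bears the enol side chain, a terminal methylene and the chain to C6, and the amino group sits on a double bond, drawn trans to C2 across it.

Both barriers are electronic energies in the gas phase, counted from the minimum at the reactant end of the path, on geometries from B3LYP-D3(BJ)/def2-SVP. From M06-2X/def2-TZVP to ωB97M-V/def2-TZVP this step's barrier goes from 24.6 kcal/mol to 25.3 kcal/mol: by +0.7 kcal/mol. The class's own record, 40 steps computed alike: a median move of +0.7 kcal/mol, eight of ten from 0.0 kcal/mol to +1.0 kcal/mol: this step lies inside that span. The barrier at M06-2X/def2-TZVP with the class's median added came within 0.7 kcal/mol of the barrier at ωB97M-V/def2-TZVP in eight of ten or more of these steps: allow for as much on a next step of the class. On this step itself 24.6 kcal/mol with the median added gives 25.3 kcal/mol, 0.0 kcal/mol from the 25.3 kcal/mol at ωB97M-V/def2-TZVP: within that allowance; with nothing added the two barriers lie 0.7 kcal/mol apart; this step is one of the 40 steps counted.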